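The question is this: by which of four rival paths do `C[N+:3](=[CH2:8])[N-:1]C(=O)C(F)(F)F` and `COC(=O)[CH:5]=[CH2:6]` join into a ring, and in what do their transition states differ?

In the molecule with two nitrogens, N1 bears the trifluoroacetyl group and the formal negative charge, while N3 next to it bears a methyl group and the formal positive charge and is doubly bonded to the methylene end C8. In the other molecule, C5 bears the methoxycarbonyl group and C6 is the unsubstituted methylene end of the double bond C5-C6.

The outer atoms C8 and N1 each take one alkene carbon, and there are two ways to pair them. In `C[N+:3](=[CH2:8])[N-:1]C(=O)C(F)(F)F.COC(=O)[CH:5]=[CH2:6]>>COC(=O)[C@H:5]1[CH2:8][N:3](C)[N:1](C(=O)C(F)(F)F)[CH2:6]1`, C8-C5 and N1-C6 form. In `C[N+:3](=[CH2:8])[N-:1]C(=O)C(F)(F)F.COC(=O)[CH:5]=[CH2:6]>>COC(=O)[C@H:5]1[N:1](C(=O)C(F)(F)F)[N:3](C)[CH2:8][CH2:6]1`, C8-C6 and N1-C5 form. Either way, C8-N3 drops to a single bond, and C5-C6 does as well. The products, `COC(=O)[C@H:5]1[CH2:8][N:3](C)[N:1](C(=O)C(F)(F)F)[CH2:6]1` and `COC(=O)[C@@H:5]1[CH2:6][CH2:8][N:3](C)[N:1]1C(=O)C(F)(F)F`, each hold a five-membered ring. The paths take their names from this pairing: the substituted carbon C5 ends up bonded to carbon, C8, or to nitrogen, N1. Each pairing comes in an endo and an exo form: in the endo transition state the methoxycarbonyl group points to the side of the dipole's middle atom, in the exo one away from it. That makes four paths from one pair of molecules.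

Three things stay open. Which of the two new bonds has come further at each transition state? How high is each barrier? Do the charges at the transition states differ?

Bond orders are Wiberg bond orders in the IAO basis and charges are IAO charges, at B3LYP-D3(BJ)/def2-SVP. With the pairing at carbon, the optimised structures show lengths of 2.22 Å for C8-C5 and 2.17 Å for N1-C6 at the transition state of the endo substituted carbon at carbon path and lengths of 2.33 Å for C8-C5 and 2.15 Å for N1-C6 at the transition state of the exo substituted carbon at carbon path. With the pairing at nitrogen, the new bonds come to lengths of 2.00 Å for C8-C6 and 2.54 Å for N1-C5 at the transition state of the endo substituted carbon at nitrogen path and lengths of 2.07 Å for C8-C6 and 2.39 Å for N1-C5 at the transition state of the exo substituted carbon at nitrogen path.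

Now the energies. Unless something else is named, barriers are counted from the separated molecules and given in electronic energy, in the gas phase, at ωB97M-V/def2-TZVP//B3LYP-D3(BJ)/def2-SVP. Across the four paths, in rising order of the barrier in electronic energy above the separated molecules at ωB97M-V/def2-TZVP//B3LYP-D3(BJ)/def2-SVP in the gas phase: the endo substituted carbon at nitrogen path, 5.7 kcal/mol, and the endo substituted carbon at carbon path, 5.9 kcal/mol, about the same; the exo substituted carbon at carbon path, 7.1 kcal/mol, and the exo substituted carbon at nitrogen path, 7.6 kcal/mol, about the same. Between the two endo paths, the barrier in electronic energy above the separated molecules at ωB97M-V/def2-TZVP//B3LYP-D3(BJ)/def2-SVP in the gas phase of the endo substituted carbon at nitrogen path and that of the endo substituted carbon at carbon path lie 0.2 kcal/mol apart, which counts as about the same. The endo substituted carbon at nitrogen path and the endo substituted carbon at carbon path lie too close to name a winner. The exo paths each have their own gap: the barrier in electronic energy above the separated molecules at ωB97M-V/def2-TZVP//B3LYP-D3(BJ)/def2-SVP in the gas phase of the exo substituted carbon at carbon path lies 1.4 kcal/mol above that of the endo substituted carbon at nitrogen path, and the barrier in electronic energy above the separated molecules at ωB97M-V/def2-TZVP//B3LYP-D3(BJ)/def2-SVP in the gas phase of the exo substituted carbon at nitrogen path lies 1.9 kcal/mol above that of the endo substituted carbon at nitrogen path. The whole series spans a range of 1.9 kcal/mol between the lowest and the highest value of the barrier in electronic energy above the separated molecules at ωB97M-V/def2-TZVP//B3LYP-D3(BJ)/def2-SVP in the gas phase in the series. Where do the paths end? In rising order of the reaction energy in electronic energy between the separate, relaxed molecules of the two sides at ωB97M-V/def2-TZVP//B3LYP-D3(BJ)/def2-SVP in the gas phase: the endo substituted carbon at carbon path, -45.9 kcal/mol, and the exo substituted carbon at carbon path, -45.9 kcal/mol, and the endo substituted carbon at nitrogen path, -45.8 kcal/mol, and the exo substituted carbon at nitrogen path, -45.8 kcal/mol, about the same.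

Then the transition states themselves. The transition state is early in all four paths. Which new bond has come further? For the pairing at carbon, at the transition state of the endo substituted carbon at carbon path, N1-C6 and C8-C5 are about equally far along, and at the transition state of the exo substituted carbon at carbon path, N1-C6 and C8-C5 are about equally far along. For the pairing at nitrogen, at the transition state of the endo substituted carbon at nitrogen path, C8-C6 is further along than N1-C5, and C8-C6 is further along than N1-C5 at the transition state of the exo substituted carbon at nitrogen path.

Charges come next. In rising order of the charge on C8 at the transition state: the endo substituted carbon at nitrogen path, -0.16 e; the endo substituted carbon at carbon path, -0.13 e, and the exo substituted carbon at carbon path, -0.13 e, and the exo substituted carbon at nitrogen path, -0.13 e, about the same. For N1, the pairing at carbon has a charge of -0.28 e on N1 at the transition state of the endo substituted carbon at carbon path and a charge of -0.28 e on N1 at the transition state of the exo substituted carbon at carbon path. The pairing at nitrogen has a charge of -0.29 e on N1 at the transition state of the endo substituted carbon at nitrogen path and a charge of -0.31 e on N1 at the transition state of the exo substituted carbon at nitrogen path. On the alkene carbons, the endo form of the pairing at carbon has a charge of -0.24 e on C5 at the transition state of the endo substituted carbon at carbon path and a charge of -0.21 e on C6. Its exo form has a charge of -0.25 e on C5 at the transition state of the exo substituted carbon at carbon path and a charge of -0.18 e on C6. The endo form of the pairing at nitrogen has a charge of -0.27 e on C6 at the transition state of the endo substituted carbon at nitrogen path and a charge of -0.17 e on C5. Its exo form has a charge of -0.28 e on C6 at the transition state of the exo substituted carbon at nitrogen path and a charge of -0.14 e on C5.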